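Which bonds have to be made and broken, by their atom labels, in `c1c[cH:2][n:3][n:7][cH:1]1.COB(OC)[C:5]#[CH:4]>>COB(OC)[c:5]1[cH:2]cc[cH:1][cH:4]1.[N:7]#[N:3]`? The step drawn here, read from left to right, is a Diels-Alder reaction of a triazine or pyridazine with an alkyne in which dinitrogen leaves in the same kinetic step. From the saddle point the path followed at this level leads down to the aromatic ring and dinitrogen and passes the bicyclic adduct's geometry without stopping at a minimum.

Two bonds form, C1-C4 and C2-C5, and two break, C1-N7 and N3-C2.

What does each molecule bring to those bonds? The molecule `c1c[cH:2][n:3][n:7][cH:1]1` is pyridazine, a six-membered ring in which N3 and N7 are adjacent. C1 is bonded to N7 and C2 to N3, and each of these two carbons bears one hydrogen. Two unlabelled ring carbons complete the ring between C1 and C2. The molecule `[CH:4]#[C:5]B(OC)OC` is an alkyne, drawn with a triple bond between C4 and C5. C4 bears one hydrogen. C5 bears a boron atom, and that boron carries two methoxy groups.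

What is new in the products? The new ring holds six carbons: C1, C2, C4, C5 and the two unlabelled ones. C5 bears the boron with its methoxy groups, and C1, C2 and C4 bear one hydrogen each. N3 and N7 leave as dinitrogen, the second product, drawn with a triple bond between them.

On geometries from B3LYP-D3(BJ)/def2-SVP throughout: electronic energies in the gas phase, with barriers from the separated molecules. At M06-2X/def2-TZVP this step's barrier is 27.0 kcal/mol, at ωB97M-V/def2-TZVP 26.7 kcal/mol: a move by -0.3 kcal/mol. The moves of 296 steps computed alike in its class have the median -0.5 kcal/mol; between -1.0 kcal/mol and -0.1 kcal/mol fall eight of ten moves: this step lies inside that span. The class's median move, -0.5 kcal/mol, is slight, and the allowance is what counts; for a next step computed alike expect the barrier at ωB97M-V/def2-TZVP within 0.5 kcal/mol of its barrier at M06-2X/def2-TZVP plus the class's median: it held in eight of ten or more of these steps. By themselves this step's two barriers differ by 0.3 kcal/mol; the sum comes to 26.5 kcal/mol with the median, 0.2 kcal/mol away: within the allowance. This step is one of the 296 steps counted.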